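The bonds to be made and broken in this step are read from the labels of the reaction `CC[C:8]#[N+:4][CH-:3]/[C:2](C)=[N:5]/c1cc(F)cc(F)c1>>CC[c:8]1[n:4][cH:3][c:2](C)[n:5]1-c1cc(F)cc(F)c1`. The step drawn here, read from left to right, is a ring closure of a C-imidoyl nitrile ylide to an imidazole. One bond has to be made, C8-N5, and none has to be broken. The reactant `CC[C:8]#[N+:4][CH-:3]/[C:2](C)=[N:5]/c1cc(F)cc(F)c1` is an open chain running C8, N4, C3, C2, N5, with a formal positive charge on N4 and a formal negative charge on C3. C8, at one end of the chain, bears an ethyl group and is triply bonded to N4. C3 bears one hydrogen and links N4 to C2. C2 bears a methyl group and is doubly bonded to N5. N5, at the other end of the chain, bears a phenyl ring with two fluorine atoms, each meta to the ring carbon attached to N5. The product `CC[c:8]1[n:4][cH:3][c:2](C)[n:5]1-c1cc(F)cc(F)c1` is an imidazole with a five-membered ring and no formal charges. The new bond C8-N5 closes that ring: N5 now bears C8, C2 and the fluorinated phenyl ring, and C8 bears N4, N5 and the ethyl group. In a drawing with localised bonds, C2-N5 drops to a single bond, C3-C2 rises to a double bond, and C8-N4 drops from a triple to a double bond. Electronic energies in the gas phase, barriers from the reactant at its lowest located minimum; both levels on geometries from B3LYP-D3(BJ)/def2-SVP. From B3LYP-D3(BJ)/def2-SVP to ωB97M-V/def2-TZVP this step's barrier goes from 1.1 kcal/mol to 0.7 kcal/mol: by -0.4 kcal/mol. Its class, 77 steps computed alike, has a median of -0.5 kcal/mol for that change, with eight of ten from -1.1 kcal/mol to +1.0 kcal/mol: this step lies inside that span. The class's median move is small, -0.5 kcal/mol, so it is the allowance that counts; for a next step computed alike, put the ωB97M-V/def2-TZVP barrier at the B3LYP-D3(BJ)/def2-SVP barrier plus the class's median, allowance 1.5 kcal/mol: eight of ten or more of the steps counted came within the allowance. 0.4 kcal/mol is this step's miss with nothing added, 0.1 kcal/mol its miss with the median added (1.1 kcal/mol gives 0.6 kcal/mol, against 0.7 kcal/mol at ωB97M-V/def2-TZVP); the second is within the allowance. None of the 77 steps counted is this step.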